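On `CN(C)C(=O)[C:7]#[CH:4]` the dimethylamide group sits on C7, and C4 carries a hydrogen. On `FC(F)(F)[C:6]([CH:5]=[CH2:2])=[CH2:1]` the trifluoromethyl group sits on C6, which is bonded to the methylene end C1 and to C5, and C5 carries the other methylene end C2. The whole step as drawn is `FC(F)(F)[C:6]([CH:5]=[CH2:2])=[CH2:1].CN(C)C(=O)[C:7]#[CH:4]>>CN(C)C(=O)[C:7]1=[CH:4][CH2:2][CH:5]=[C:6](C(F)(F)F)[CH2:1]1`. The drawing pairs C1 with C7, the carbon that bears the amide, and C2 with C4. C1-C7 forms and C2-C4 forms. In the same step C2-C5 drops to a single bond, C6-C1 drops to a single bond and C5-C6 rises to a double bond. C4-C7, triple in the alkyne, stands double in the product. That product, `CN(C)C(=O)[C:7]1=[CH:4][CH2:2][CH:5]=[C:6](C(F)(F)F)[CH2:1]1`, holds a ring of six atoms, with the trifluoromethyl group on C6 and the dimethylamide group on C7.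

The step drawn here, read from left to right, is a Diels-Alder reaction with an alkyne as the dienophile. Turning an acyl group about its bond to the alkyne carbon can give more than one saddle point, and only one of them is given here, so its barrier is not shown to be the lowest; a check of eight reactions of amide, aldehyde, trifluoromethyl ketone and diester alkynes (b3lyp-d3bj with def2-svp, up to five starts each) found two to four, the two lowest about the same in height on six, close on two.

From the structures alone, how high should the barrier be? The forecaster reasoned that the amide carbonyl would draw electron density from the triple bond and make the alkyne a decent partner. It thought an amide a weaker activator than an ester or a ketone. The forecaster expected the trifluoromethyl group to deactivate the diene slightly toward an electron-poor partner. It concluded that the barrier would be typical of a moderately activated thermal cycloaddition with an alkyne. On the energy of reaction, the forecaster reasoned that two pi bonds would become two new sigma bonds, so the step should be strongly exothermic. It expected an alkyne to release more energy than an alkene would, since the ring would keep a double bond.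

For the numbers that come now, what follows is electronic energy at ωB97M-V/def2-TZVP on geometries from B3LYP-D3(BJ)/def2-SVP in the gas phase, with each barrier counted from the separated molecules, wherever nothing else is named. The calculation arrives at a barrier of 15.5 kcal/mol at ωB97M-V/def2-TZVP//B3LYP-D3(BJ)/def2-SVP in the gas phase, in electronic energy, above the separated molecules. The blind forecast of 25.0 kcal/mol for the barrier in electronic energy above the separated molecules at ωB97M-V/def2-TZVP//B3LYP-D3(BJ)/def2-SVP in the gas phase lies 9.5 kcal/mol over the calculated value.

This value is the base of a ladder of energies for one and the same saddle point. Next comes a barrier of 16.5 kcal/mol at ωB97M-V/def2-TZVP//B3LYP-D3(BJ)/def2-SVP in the gas phase, in electronic energy with zero-point energy, above the separated molecules. The following rung carries a barrier of 16.0 kcal/mol at ωB97M-V/def2-TZVP//B3LYP-D3(BJ)/def2-SVP in the gas phase, in enthalpy, above the separated molecules. The barrier, counted from the separated molecules, moves by 0.5 kcal/mol when enthalpy takes the place of electronic energy at B3LYP-D3(BJ)/def2-SVP in the gas phase: the two values count as about the same. The free energies open with a barrier of 29.5 kcal/mol at ωB97M-V/def2-TZVP//B3LYP-D3(BJ)/def2-SVP in the gas phase, in free energy (harmonic, 1 atm), above the separated molecules. The barrier, counted from the separated molecules, rises by 14.0 kcal/mol when free energy (harmonic, 1 atm) takes the place of electronic energy at B3LYP-D3(BJ)/def2-SVP in the gas phase. The treatment of the low modes gives a barrier of 30.6 kcal/mol at ωB97M-V/def2-TZVP//B3LYP-D3(BJ)/def2-SVP in the gas phase, in free energy (low modes after Grimme, 1 atm), above the separated molecules. The standard state of a free energy for dissolved species is the reference concentration at which each species is counted. Changing the reference gives a barrier of 27.6 kcal/mol at ωB97M-V/def2-TZVP//B3LYP-D3(BJ)/def2-SVP in the gas phase, in free energy (harmonic, 1 M), above the separated molecules and a barrier of 28.7 kcal/mol at ωB97M-V/def2-TZVP//B3LYP-D3(BJ)/def2-SVP in the gas phase, in free energy (low modes after Grimme, 1 M), above the separated molecules.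

The geometries can also stay fixed while the method changes. Level after level on the same structures (the saddle point and the minima on both sides, from B3LYP-D3(BJ)/def2-SVP), the barrier in electronic energy above the separated molecules in the gas phase reads 9.4 kcal/mol at B3LYP-D3(BJ)/def2-SVP, 12.7 kcal/mol at M06-2X/6-31G(d), 16.4 kcal/mol at ωB97X-D/def2-TZVP and 15.5 kcal/mol at ωB97M-V/def2-TZVP. Taken one at a time, from B3LYP-D3(BJ)/def2-SVP to M06-2X/6-31G(d)//B3LYP-D3(BJ)/def2-SVP the barrier, counted from the separated molecules, rises by 3.3 kcal/mol; both barriers are in electronic energy in the gas phase. Likewise, from B3LYP-D3(BJ)/def2-SVP to ωB97X-D/def2-TZVP//B3LYP-D3(BJ)/def2-SVP the barrier, counted from the separated molecules, rises by 7.0 kcal/mol; both barriers are in electronic energy in the gas phase.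

Where does the step lead? The path shows a -60.4 kcal/mol reaction energy at B3LYP-D3(BJ)/def2-SVP in the gas phase, in electronic energy, between the minima at the two ends of the path. The step has a -60.8 kcal/mol reaction energy at ωB97M-V/def2-TZVP//B3LYP-D3(BJ)/def2-SVP in the gas phase, in electronic energy, between the minima at the two ends of the path. The calculation also yields a -67.8 kcal/mol reaction energy at ωB97M-V/def2-TZVP//B3LYP-D3(BJ)/def2-SVP in the gas phase, in electronic energy, between the separate, relaxed molecules of the two sides. The blind forecast of -46.0 kcal/mol for the reaction energy in electronic energy between the separate, relaxed molecules of the two sides at ωB97M-V/def2-TZVP//B3LYP-D3(BJ)/def2-SVP in the gas phase lies 21.8 kcal/mol over the calculated value.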